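In `C[C:8]#[C:1]C.C[B:2](Cl)[Cl:7]>>C/[C:8](=[C:1](\C)[Cl:7])[B:2](C)Cl`, the bonds to be made are C8-B2 and C1-Cl7, and the bond to be broken is B2-Cl7. As drawn, from left to right, this step is a haloboration of an alkyne, boron and the halogen adding to one side over four centres. The alkyne `C[C:8]#[C:1]C` is a symmetric chain of four carbons: C8 and C1 share the triple bond, and each of them carries one methyl group. The borane `C[B:2](Cl)[Cl:7]` has three substituents on B2: a methyl group, Cl7 and another chlorine atom. C8-C1 drops from a triple to a double bond. In the product `C[B:2](Cl)/[C:8](C)=[C:1](/C)[Cl:7]`, C8 bears B2 and a methyl group, C1 bears Cl7 and a methyl group, and B2 and Cl7 stand cis across the double bond, while B2 bears its methyl group and the other chlorine atom. Both barriers are electronic energies in the gas phase, counted from the separated molecules, on geometries from B3LYP-D3(BJ)/def2-SVP. This step's barrier reads 16.8 kcal/mol at M06-2X/def2-TZVP and 13.8 kcal/mol at ωB97M-V/def2-TZVP, a move by -3.0 kcal/mol. That move has a median of -2.4 kcal/mol in its class (53 steps computed alike) and runs from -3.1 kcal/mol to -1.9 kcal/mol in eight of ten: this step lies inside that span. What carries over to a next step computed alike is the barrier at M06-2X/def2-TZVP plus the class's median, with an allowance of 0.7 kcal/mol, as an estimate of the barrier at ωB97M-V/def2-TZVP: it held in eight of ten or more of these steps. If nothing is added, this step's barrier at M06-2X/def2-TZVP is 3.0 kcal/mol off the one at ωB97M-V/def2-TZVP; once the median is added the distance is 0.6 kcal/mol (the sum: 14.4 kcal/mol): within the allowance. This step belongs to the 53 steps counted.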